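How high is the barrier when this iron complex hands a hydride over to the ketone? Here is the step, and the labels matter: `C[C:2](c1ccc2occc2c1OC(=O)c1ccccc1)=[O:6].[FeH2:7]<-1<-2(<-[P:8](C)(C)CC[NH:1]1CC[P:3]2(C)C)<-[C-]#[O+]>>C[C@@H:2](c1ccc2occc2c1OC(=O)c1ccccc1)[O-:6].[FeH+:7]<-1<-2(<-[NH:1](CC[P:8]1(C)C)CC[P:3]2(C)C)<-[C-]#[O+]`

What happens here is the shift of a hydride from a pincer complex of iron to a carbonyl group, as far as the ion pair. Keep the atom labels handy, the notes below lean on them all the way through. OrbMol v2 (a neural network potential) produced both geometries and energies. Now read the metal: Fe7 holds H7a and H7b, and H1 sits on N1. At the start Fe7 bears carbon monoxide and an amine pincer with two dimethylphosphino arms. Ethylene chains join N1 to P3 and to P8, and each phosphorus carries methyl groups. On the other partner, C2 carries a methyl group and a benzofuran, and the ring carbon next to that attachment bears a benzoate ester. At the start the two molecules make up one complex. In the drawing C2-H7a forms while Fe7-H7a breaks. The end of the drawing puts a negative charge on O6 and a positive charge on Fe7. The step ends at an ion pair, in which O6 is held by H1 on N1. The drawing omits it, but at the end H7a is still held by Fe7 as well. This is one step of the cycle, from a complex treated as already formed. Next, the forecast and its reasoning.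

The forecaster had the structures, the type of step, the method and a remark on the start, but no number. The forecaster read the metal as a low-spin iron centre whose hydrides lay opposite each other, which made Fe7-H7a weak and strongly hydridic, and with the phosphine arms and the amine feeding in electron density against a lone carbon monoxide, delivery looked easy. It took N1-H1 to stay on nitrogen and to hydrogen-bond to O6 already in the starting complex, then more strongly as O6 gained charge, steadying the developing alkoxide and lowering both the saddle point and the ion pair. The aryl methyl ketone lost some conjugation on reaction, the forecaster reasoned, but the ring, which it took to be electron-poor with its ortho acyloxy group (probably wrongly, as a benzofuran is π-rich), helped accept charge, and H7b was thought to steady the cation left on iron. The forecaster judged that charge separation in the gas phase cost energy, yet that the hydrogen bond and Coulomb attraction kept the pair tight, and it expected a step about thermoneutral, a touch uphill. It reasoned that counting from the hydrogen-bonded minimum involved little reorganisation, which pointed to a small barrier and an early-to-middle saddle point, with C2-H7a still long and Fe7-H7a stretched only a little past its usual value.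

On to the outcome, energies first. OrbMol v2 aims to copy ωB97M-V/def2-TZVPD, and a small network taught at that level on like steps corrected the electronic energies. All three points were computed with paired spins, as a singlet. Energies are gas-phase electronic energy, counted from the starting minimum. The step takes a climb of 8.7 kcal/mol to the saddle point. One arrangement and conformer of the partners was followed, and a lower one is not ruled out. The guess for the barrier, 8.0 kcal/mol, proved 0.7 kcal/mol too low. The second minimum sits 3.2 kcal/mol above the first, and on end minus start the forecaster named 1.0 kcal/mol, which is 2.2 kcal/mol too low. That leaves 5.5 kcal/mol for the reverse step. Zero-point energy is missing from the electronic energies, and a hydrogen moves in this step.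

Geometry next. No bond lengths are given for the start and the end, as too few were checked. C2-H7a stands at 1.64 Å in the transition structure. On C2-H7a at the saddle the forecaster named 1.68 Å, which is 0.04 Å too long. At the saddle point Fe7-H7a measures 1.70 Å. On Fe7-H7a at the transition state the forecaster said 1.63 Å, which is 0.07 Å too short. On the amine side, O6···H1 comes to 1.69 Å at the saddle, and at the saddle point N1-H1 reads 1.04 Å. O6-C2 reads 1.26 Å in the transition state. Then the atoms that stay on the metal. Fe7-H7b stands at 1.53 Å at the saddle, and at the transition state Fe7-N1 measures 2.06 Å. At the saddle point Fe7-P8 measures 2.19 Å, and Fe7-P3 is 2.18 Å in the transition structure.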